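What happens when this chain closes on itself, how high is the climb, and what does its saddle point look like?

Let us take that slowly, beginning with what the forecaster could see, and what not. The forecaster could see the structures, the bonds that change, the level and the medium. It could not see a single number of the calculation. Everything it said came from the drawing, so we read the drawing first.

The step as drawn is `CO/[C:9]([CH:3]=[CH2:4])=[CH:5]\COC/[CH:8]=[CH:6]/OC>>CO[C:9]1=[CH:3][CH2:4][C@@H:6](OC)[C@@H:8]2COC[C@H:5]12`.

As drawn, from left to right, this step is an intramolecular Diels-Alder reaction.

Look at the left side. C4, C3, C9 and C5 make up a four-carbon unit with two double bonds, and a methoxy group sits on C9. A second double bond joins C8 and C6, and another methoxy group sits on C6. A chain of carbon, oxygen and carbon links C5 to C8. Two bonds form in the same step: C4-C6 and C5-C8. Meanwhile C3-C9 rises to a double bond, while C4-C3, C9-C5 and C6-C8 each drop to a single bond. The product as drawn holds a six-membered carbon ring fused to a five-membered ring that contains one oxygen.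

From there the forecaster began to reason. The forecaster reasoned that the methoxy groups on both reacting halves would donate density and that neither half would act as a good electrophile. It reasoned that the tether would hold C5 near C8 and that the closing five-membered ring would pull that bond in first. C5-C8 should therefore be the shorter forming bond, with C4-C6 expected to be the longer one. The forecaster argued that the loss of electronic help and the short tether would push the barrier up. The forecaster pictured both forming bonds as short of their final lengths, and it concluded that the transition state would be central.

Now to the calculation, beginning at the saddle point itself. It has the cis shape: the two rings meet at a reacting carbon-carbon bond, and the two atoms on its carbons that lie in neither ring stand on the same side of that bond. The optimised structure carries a single imaginary frequency of 512i cm-1. C4-C6 makes up 58% of the stretching of the two forming bonds in the imaginary mode.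

Next, the distances. The first of the two forming bonds appears with C4-C6 at 2.27 Å at the transition state. The forecast of 2.50 Å for C4-C6 is 0.23 Å longer than the calculated value. The second appears with C5-C8 at 2.21 Å. The forecast of 2.12 Å for C5-C8 is 0.09 Å shorter than the calculated value and counts as a hit. For scale, the finished bonds stand at C4-C6 at 1.53 Å at the product end of the path and C5-C8 at 1.54 Å.

How far along are the bonds at the saddle point? The bond orders are of Wiberg's kind, in the IAO basis and the charges are IAO charges, at B3LYP-D3(BJ)/def2-SVP. The two new bonds show C4-C6 with a bond order of 0.34 at the transition state and C5-C8 with a bond order of 0.36. Along the four-carbon unit the structure has C3-C9 with a bond order of 1.33, C4-C3 with a bond order of 1.51 and C9-C5 with a bond order of 1.38. At the remaining double bond it has C6-C8 with a bond order of 1.43. At the transition state, C5-C8 and C4-C6 are about equally far along. The path runs in one stage, and along the path C5-C8 and C4-C6 change together. On average the two forming bonds stand at 35% of their change in bond order at the transition state. The blind forecast that the transition state would be central does not hold: this is an early transition state.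

That leaves the energies. Energies are given in electronic energy at ωB97M-V/def2-TZVP//B3LYP-D3(BJ)/def2-SVP in the gas phase, unless something else is named, and a barrier is counted from the reactant at its lowest located minimum. For the two ends of the step, the calculation yields a -42.6 kcal/mol reaction energy in electronic energy between the separate, relaxed molecules of the two sides at ωB97M-V/def2-TZVP//B3LYP-D3(BJ)/def2-SVP in the gas phase. Then comes the climb itself: on the geometries optimised at B3LYP-D3(BJ)/def2-SVP, the saddle point's and those of the minima on both sides, the barrier in electronic energy above the reactant at its lowest located minimum in the gas phase comes to 27.2 kcal/mol at B3LYP-D3(BJ)/def2-SVP, 30.9 kcal/mol at M06-2X/6-311+G(d,p), 24.8 kcal/mol at PBE0-D3(BJ)/def2-SVP, 31.2 kcal/mol at ωB97X-D/def2-SVP and 32.6 kcal/mol at ωB97M-V/def2-TZVP. The blind forecast of 27.0 kcal/mol for the barrier in electronic energy above the reactant at its lowest located minimum at ωB97M-V/def2-TZVP//B3LYP-D3(BJ)/def2-SVP in the gas phase lies 5.6 kcal/mol under the calculated value.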